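What could the forecaster see? The structures, the list of changing bonds, the level and the medium. What not? Any number from the calculation. I start from the same place.

The reactant is `C=[CH:6][NH:2][C:8](=O)[NH:5]O`. I read it atom by atom. C6 is the inner carbon of a vinyl group. It hangs on N2. N2 is joined to the carbonyl carbon C8. C8 carries N5 on its other side, and N5 carries a hydroxyl group. The products are `C=[CH:6][NH:5]O` and `O=[C:8]=[NH:2]`. I compare the two sides. N5-C6 forms. N2-C6 breaks. N5-C8 breaks. The vinyl group moves from one nitrogen to the other, and the carbonyl carbon leaves with N2. The atoms N2, C6, N5 and C8 close a ring of four atoms at the transition state.

Now the forecaster's line of thought. The forecaster reasoned that C6 would have to bond to both nitrogens at once in a tight four-centre arrangement. It reasoned that the vinyl group could give no help, on the mistaken premise that a trigonal carbon is a poor bridging atom; in fact a vinyl carbon usually bridges better than a saturated one, because its π bond can take part. The forecaster thought that the hydroxyl group would make N5 a weaker nucleophile toward C6, which should add to the cost. The forecaster argued that the carbonyl group could support the departing fragment only once N5-C8 would be substantially gone. A very costly step was expected. The forecaster judged that the products should lie above the reactant, so the transition state was expected to sit late. From that, the forecaster pictured a forming N5-C6 contact that should already be fairly short. It thought that N5-C8 would be stretched beyond its starting value yet still attached.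

I go to the geometry. I take the new bond as my starting question. How close has N5 come to C6? The optimised saddle point has N5-C6 at 1.71 Å at the transition state. The forecast of 1.95 Å for N5-C6 is 0.24 Å longer than the calculated value. For scale, the finished bond shows N5-C6 at 1.39 Å at the product end of the path.

Next the bond that C6 gives up. The optimised reactant has N2-C6 at 1.39 Å at the reactant end of the path. At the saddle point I find N2-C6 at 1.80 Å at the transition state. I set the two contacts of C6 side by side: N5-C6 at the transition state, 1.71 Å, is shorter than N2-C6, 1.80 Å.

Now the bond between N5 and the carbonyl carbon. It starts with N5-C8 at 1.39 Å at the reactant end of the path. At the top of the path the structure has N5-C8 at 1.52 Å at the transition state. On this length, the forecast of 1.82 Å for N5-C8 is 0.30 Å longer than the calculated value.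

Lengths are one measure. I want a second one. A word on definitions: by bond order is meant the Wiberg bond order in the IAO basis, by charge the IAO charge, at B3LYP-D3(BJ)/def2-SVP. The two bonds at C6 carry a bond order of 0.63 for N5-C6 at the transition state and a bond order of 0.55 for N2-C6. The two bonds at C8 carry a bond order of 0.79 for N5-C8 and a bond order of 1.43 for N2-C8.

How far along is each bond? I take them one by one. N5-C6 has made 54% of its change in bond order. N2-C6 has made 51% of its change in bond order. N5-C8 has made 30% of its change in bond order. For the pair at C6, at the transition state, N5-C6 and N2-C6 are about equally far along. For the two breaking bonds, at the transition state, N5-C8 is less advanced than N2-C6. Over the set, the three forming and breaking bonds have made 45% of their change in bond order on average at the transition state. That brings me to where the transition state sits on the path. The blind forecast that the transition state would be late does not hold: the transition state is central.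

Do the charges move? I check the two nitrogens, each against its own starting value. N2 goes from a charge of -0.30 e on N2 at the reactant end of the path to a charge of -0.43 e on N2 at the transition state. N5 goes from a charge of -0.19 e on N5 at the reactant end of the path to a charge of -0.02 e on N5 at the transition state.

Only the energies are left. I fix the convention before I quote any: the level is M06-2X/def2-TZVP//B3LYP-D3(BJ)/def2-SVP in the gas phase and the energies are given in electronic energy, unless something else is named; a barrier is counted from the minimum at the reactant end of the path. From one end of the path to the other, the calculation gives a reaction energy of 13.8 kcal/mol in electronic energy between the minima at the two ends of the path at M06-2X/def2-TZVP//B3LYP-D3(BJ)/def2-SVP in the gas phase. Then the height of the climb. One functional yields a 70.3 kcal/mol barrier in electronic energy above the minimum at the reactant end of the path at B3LYP-D3(BJ)/def2-SVP in the gas phase. A second one yields a 69.6 kcal/mol barrier in electronic energy above the minimum at the reactant end of the path at ωB97M-V/def2-TZVP//B3LYP-D3(BJ)/def2-SVP in the gas phase. The value I keep is a 71.1 kcal/mol barrier in electronic energy above the minimum at the reactant end of the path at M06-2X/def2-TZVP//B3LYP-D3(BJ)/def2-SVP in the gas phase. The blind forecast of 57.0 kcal/mol for the barrier in electronic energy above the minimum at the reactant end of the path at M06-2X/def2-TZVP//B3LYP-D3(BJ)/def2-SVP in the gas phase lies 14.1 kcal/mol under the calculated value.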